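Which bonds change when this pyridine meets this dioxirane, and what stands around the atoms that react?

Let us begin with the groups at the reacting atoms, in the reaction as drawn: `CC(=O)c1cc[n:8]cc1.C[C:2]1(C(F)(F)F)[O:1][O:7]1>>CC(=O)c1cc[n+:8]([O-:1])cc1.C[C:2](C(F)(F)F)=[O:7]`.

The step drawn here, read from left to right, is an oxidation of a pyridine at nitrogen to its N-oxide by a dioxirane.

The pyridine on the left is a six-membered ring of five carbons and one nitrogen. That nitrogen is N8. It carries no hydrogen and no substituent, and on either side of it stands a ring carbon with its hydrogen. An acetyl group, a methyl group on a carbonyl carbon, is attached to the ring carbon opposite N8.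

The other reactant is a three-membered ring of one carbon and two oxygens. Its oxygens are O1 and O7, bonded to each other and each bonded to C2. C2 bears a methyl group and a trifluoromethyl group. Neither reactant carries a formal charge.

Two molecules stand on the right as well. One is the N-oxide of the acetyl pyridine, in which N8 bears O1, with a formal positive charge on N8 and a formal negative charge on O1. The other is a ketone with no formal charge: C2 is its carbonyl carbon, O7 is its carbonyl oxygen, and the methyl group and the trifluoromethyl group sit on C2.

One new bond appears, N8-O1. Two bonds are gone, O1-O7 and O1-C2, so O1 passes from the dioxirane to N8. O7-C2 rises to a double bond, and C2 is the sole partner of O7 on the right.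

Both levels are run on one set of geometries, from B3LYP-D3(BJ)/def2-SVP; the comparison is of electronic energies in the gas phase; each reaction energy is taken between the separate, relaxed molecules of the two sides.

From B3LYP-D3(BJ)/def2-SVP to ωB97M-V/def2-TZVP this step's reaction energy goes from -36.8 kcal/mol to -29.5 kcal/mol, a shift of +7.3 kcal/mol.

For this class (36 counted steps), the median shift is +6.8 kcal/mol, with eight of ten between +6.2 kcal/mol and +7.7 kcal/mol; this step is among those counted and lies inside that span.

Given a further step of the class, add 6.8 kcal/mol to the value at B3LYP-D3(BJ)/def2-SVP, and the result estimates that step's reaction energy at ωB97M-V/def2-TZVP, with a margin of 0.9 kcal/mol, as far as that span reaches from the median; it is the shift's spread that the margin measures: how near either level comes to the true value is another matter.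

For this step the rule yields -36.8 kcal/mol plus 6.8 kcal/mol, that is -30.0 kcal/mol; the value computed at ωB97M-V/def2-TZVP is -29.5 kcal/mol, 0.5 kcal/mol away, inside the margin; taken over unchanged, the value at B3LYP-D3(BJ)/def2-SVP would lie 7.3 kcal/mol from the one at ωB97M-V/def2-TZVP.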